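`CC[C@@H:6](CC(C)C)[C:5](=O)[CH:1]=[N+:4]=[N-:7]`

Bonds to settle here: C6-C1 has to be made, C6-C5 and C1-N4 have to be broken, all in `CC[C@@H:6](CC(C)C)[C:5](=O)[CH:1]=[N+:4]=[N-:7]>>CC[C@@H:6](CC(C)C)[CH:1]=[C:5]=O.[N:4]#[N:7]`. The step drawn here, read from left to right, is a Wolff rearrangement.

The reactant is an open-chain diazo ketone. C5 is the carbonyl carbon: it carries the oxygen, with C6 on one side and C1 on the other. C1 is the diazo carbon, and it bears one hydrogen and N4. N4 is the inner nitrogen, drawn with the formal plus charge, and N7 is the terminal nitrogen, drawn with the formal minus charge. Double bonds are drawn for both C1-N4 and N4-N7. C6 is a stereocentre next to the carbonyl. Besides C5 it carries one hydrogen, an ethyl group and an isobutyl group. Those three stay on C6 on both sides of the arrow, and the hydrogen on C1 stays on C1.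

Now the changes, one bond forming and two breaking. C6-C5 breaks and C6-C1 forms, which puts the whole substituted carbon C6 on a new neighbour. C1-N4 breaks, and N4 and N7 make up the second product, `[N:4]#[N:7]`, with N4-N7 drawn as a triple bond and neither atom charged. C5-C1 rises to a double bond. The organic product is the ketene `CC[C@H:6]([CH:1]=[C:5]=O)CC(C)C`: C1 now bears its hydrogen, C6 and the double bond to C5, while C5 bears only C1 and the oxygen. In the labelled structures C6 has the same stereo mark on both sides, with C1 written in the place that C5 held.

B3LYP-D3(BJ)/def2-SVP, gas phase, for energies, geometries and harmonic frequencies alike; in this class one molecule passes through the saddle point, and both barriers count from the reactant at its lowest located minimum. Vibrations keep half a quantum each even at absolute zero: the zero-point energy; its change on the way to the saddle point goes into the barrier. The barrier goes from 41.8 kcal/mol in electronic energy to 38.5 kcal/mol with zero-point energy: by -3.3 kcal/mol. In the 104 reactions counted for this class the median correction is -3.6 kcal/mol, four in five from -3.9 kcal/mol to -3.3 kcal/mol. What to try on a further reaction of the class: take off 3.6 kcal/mol, allow a margin of 0.3 kcal/mol; at least four cases in five stayed inside that. Here: 41.8 kcal/mol less 3.6 kcal/mol leaves 38.2 kcal/mol, against 38.5 kcal/mol computed: 0.3 kcal/mol apart, inside the margin.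

How often such an estimate holds was counted on some computed cases of the class; for further cases it may hold less often.

On the same geometries the more reliable ωB97M-V/def2-TZVP gives this step an electronic barrier of 33.7 kcal/mol.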